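Which way round does `[O-][N+]#CBr` add across `C=C(C)c1ccc(F)cc1`, and what barrier does each orientation have?

Let us begin with what the drawings show, atom by atom. Here is the dipole with its labels: `Br[C:7]#[N+:3][O-:1]`. O1 carries the formal negative charge, N3 carries the formal positive charge, and C7 at the other end of the chain holds the bromine. Now the alkene: `C[C:5](c1ccc(F)cc1)=[CH2:2]`. C5 bears a methyl group and a phenyl ring with a fluorine in the para position, while C2 is a methylene end. The two ends of the dipole are O1 and C7, the two ends of the alkene are C5 and C2, and that leaves exactly two ways to pair them.

One path runs like this: `Br[C:7]#[N+:3][O-:1].C[C:5](c1ccc(F)cc1)=[CH2:2]>>C[C@@:5]1(c2ccc(F)cc2)[O:1][N:3]=[C:7](Br)[CH2:2]1`. C7-C2 forms and O1-C5 forms, and the ring of the product `C[C@:5]1(c2ccc(F)cc2)[CH2:2][C:7](Br)=[N:3][O:1]1` runs O1, N3, C7, C2, C5. We will call it the path with the substituted carbon at oxygen. The rival runs like this: `Br[C:7]#[N+:3][O-:1].C[C:5](c1ccc(F)cc1)=[CH2:2]>>C[C@@:5]1(c2ccc(F)cc2)[C:7](Br)=[N:3][O:1][CH2:2]1`. Here C7-C5 forms and O1-C2 forms, and the ring of `C[C@:5]1(c2ccc(F)cc2)[CH2:2][O:1][N:3]=[C:7]1Br` runs O1, N3, C7, C5, C2. That is the path with the substituted carbon at carbon. Each path makes two new bonds and closes a ring of five atoms. On each, the alkene bond C2-C5 drops to a single bond, and C7-N3 goes from triple to double as drawn. The bromine stays on C7 in both rings. In one ring the methylene C2 stands next to C7, and in the other the substituted C5 stands there.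

What could a chemist say from the structures alone? The forecaster reasoned that C7 would be the electrophilic end of the dipole and that O1 would be its nucleophilic end. The forecaster thought that the methyl and aryl groups on C5 would make the alkene nucleophilic. It argued that the filled orbital of the alkene would have its larger coefficient on C2. The best orbital match would then join C7 to C2 and O1 to C5. The forecaster argued that the methyl and aryl groups on C5 would resist the approach of the bromine-bearing C7 and would let the small O1 come close. The forecaster expected that the path with the substituted carbon at oxygen would have the lower barrier, and that the difference would be clear.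

Unless something else is named, barriers are counted from the separated molecules and given in electronic energy, in the gas phase, at ωB97M-V/def2-TZVP//B3LYP-D3(BJ)/def2-SVP. On the choice of orientation, the blind forecast that the substituted carbon at oxygen path would have the lower barrier holds: the barrier in electronic energy above the separated molecules at ωB97M-V/def2-TZVP//B3LYP-D3(BJ)/def2-SVP in the gas phase on the substituted carbon at oxygen path, 9.0 kcal/mol, is lower than that on the substituted carbon at carbon path, 11.0 kcal/mol. The blind forecast of 4.0 kcal/mol for the gap by which the substituted carbon at oxygen path would lie below the other, both barriers taken in electronic energy above the separated molecules at ωB97M-V/def2-TZVP//B3LYP-D3(BJ)/def2-SVP in the gas phase, came out 2.0 kcal/mol too large, which counts as a hit. Stated for the pair of paths, the substituted carbon at oxygen path is favoured over the substituted carbon at carbon path, of the paths computed. In the calculation, the barrier in electronic energy above the separated molecules at ωB97M-V/def2-TZVP//B3LYP-D3(BJ)/def2-SVP in the gas phase of the substituted carbon at oxygen path lies 2.0 kcal/mol below that of the substituted carbon at carbon path.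

What do the two transition states look like? For the charges that follow, charges are IAO charges and bond orders are Wiberg bond orders in the IAO basis, at B3LYP-D3(BJ)/def2-SVP. In both, the reacting atoms form a ring of five atoms, and the transition state is early in both paths. One saddle point shows 2.25 Å for C7-C2 and 2.60 Å for O1-C5 at the transition state of the substituted carbon at oxygen path. Its alkene carbons are C2 with a charge of -0.30 e and C5 with a charge of 0.05 e. The rival saddle point shows 2.28 Å for C7-C5 and 2.30 Å for O1-C2 at the transition state of the substituted carbon at carbon path. Its alkene carbons are C2 with a charge of -0.24 e and C5 with a charge of 0.01 e. For the end atoms of the dipole, the two paths are about the same in the charge on C7 and the charge on O1, all at the transition state.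

Where does each path finish? Closing the ring brings each path to its product, and the reaction energy in electronic energy between the separate, relaxed molecules of the two sides at ωB97M-V/def2-TZVP//B3LYP-D3(BJ)/def2-SVP in the gas phase on the substituted carbon at carbon path, -55.1 kcal/mol, is higher than that on the substituted carbon at oxygen path, -59.2 kcal/mol. A final check sets the two barriers side by side again: the barrier in electronic energy above the separated molecules at B3LYP-D3(BJ)/def2-SVP in the gas phase on the substituted carbon at carbon path, 6.0 kcal/mol, is higher than that on the substituted carbon at oxygen path, 3.4 kcal/mol.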